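`[CH:1]#[N+:8][NH-:3].COC(=O)c1ccc([C:5]#[C:2]C)cc1`

The question is how high the barrier of this step stands and what that number becomes in each kind of energy. On the alkyne, C5 carries a benzene ring with an ester group at the para position, and C2 carries a methyl group. In the other partner, C1 and N3 each bear one hydrogen, and N8 stands between them. The step as drawn is `[CH:1]#[N+:8][NH-:3].COC(=O)c1ccc([C:5]#[C:2]C)cc1>>COC(=O)c1ccc(-[c:5]2[cH:1][n:8][nH:3][c:2]2C)cc1`. The step drawn here, read from left to right, is a 1,3-dipolar cycloaddition of a nitrile imine to an alkyne. C1-C5 and N3-C2 form, and the product has a five-membered ring of C1, N8, N3, C2 and C5. That ring keeps the benzene ring on C5 and the methyl group on C2.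

The forecaster reasoned that the parent dipole carried no substituent to delocalize its charge. Its frontier orbitals should then lie close to those of the alkyne, and the climb should be easy. The two substituents of the alkyne should cost some energy on approach and put the barrier a bit above that of a terminal alkyne. The reaction energy should be negative because two pi bonds should be traded for two new sigma bonds. The forecaster reasoned that the aromatic ring of the product and the loss of the charge-separated dipole would add to this.

Unless something else is named, barriers are counted from the separated molecules and given in electronic energy, in the gas phase, at ωB97M-V/def2-TZVP//B3LYP-D3(BJ)/def2-SVP. The starting point is a barrier of 10.7 kcal/mol at ωB97M-V/def2-TZVP//B3LYP-D3(BJ)/def2-SVP in the gas phase, in electronic energy, above the separated molecules. On the height of this saddle point, the blind forecast of 13.0 kcal/mol for the barrier in electronic energy above the separated molecules at ωB97M-V/def2-TZVP//B3LYP-D3(BJ)/def2-SVP in the gas phase came out 2.3 kcal/mol too high.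

Zero-point energy is the vibrational energy that a molecule keeps even at absolute zero. With this term included, the calculation has a barrier of 11.7 kcal/mol at ωB97M-V/def2-TZVP//B3LYP-D3(BJ)/def2-SVP in the gas phase, in electronic energy with zero-point energy, above the separated molecules. At B3LYP-D3(BJ)/def2-SVP in the gas phase, electronic energy with zero-point energy in place of electronic energy moves the barrier, counted from the separated molecules, by 1.0 kcal/mol: the two values count as about the same. Enthalpy comes next, with a barrier of 11.2 kcal/mol at ωB97M-V/def2-TZVP//B3LYP-D3(BJ)/def2-SVP in the gas phase, in enthalpy, above the separated molecules. At B3LYP-D3(BJ)/def2-SVP in the gas phase, enthalpy in place of electronic energy moves the barrier, counted from the separated molecules, by 0.5 kcal/mol: the two values count as about the same.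

Free energy is the next kind, and here the saddle point stands at a barrier of 23.7 kcal/mol at ωB97M-V/def2-TZVP//B3LYP-D3(BJ)/def2-SVP in the gas phase, in free energy (harmonic, 1 atm), above the separated molecules. At B3LYP-D3(BJ)/def2-SVP in the gas phase, free energy (harmonic, 1 atm) in place of electronic energy raises the barrier, counted from the separated molecules, by 13.0 kcal/mol. With the low modes treated after Grimme, the value is a barrier of 23.9 kcal/mol at ωB97M-V/def2-TZVP//B3LYP-D3(BJ)/def2-SVP in the gas phase, in free energy (low modes after Grimme, 1 atm), above the separated molecules. The standard state comes last. The harmonic treatment then gives a barrier of 21.8 kcal/mol at ωB97M-V/def2-TZVP//B3LYP-D3(BJ)/def2-SVP in the gas phase, in free energy (harmonic, 1 M), above the separated molecules. The treatment after Grimme gives a barrier of 22.0 kcal/mol at ωB97M-V/def2-TZVP//B3LYP-D3(BJ)/def2-SVP in the gas phase, in free energy (low modes after Grimme, 1 M), above the separated molecules.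

Where does the step lead? The step has a -100.8 kcal/mol reaction energy at B3LYP-D3(BJ)/def2-SVP in the gas phase, in electronic energy, between the minima at the two ends of the path. It also has a -104.8 kcal/mol reaction energy at ωB97M-V/def2-TZVP//B3LYP-D3(BJ)/def2-SVP in the gas phase, in electronic energy, between the minima at the two ends of the path. The calculation reports a -109.2 kcal/mol reaction energy at ωB97M-V/def2-TZVP//B3LYP-D3(BJ)/def2-SVP in the gas phase, in electronic energy, between the separate, relaxed molecules of the two sides. The blind forecast of -88.0 kcal/mol for the reaction energy in electronic energy between the separate, relaxed molecules of the two sides at ωB97M-V/def2-TZVP//B3LYP-D3(BJ)/def2-SVP in the gas phase came out 21.2 kcal/mol too high.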